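Let us put on the board what the forecaster could see, and what not. It had the two drawn structures, `C[C:7](C)=[CH:6][CH2:3][O:2][CH:9]=[CH2:1]` going to `C[C:7](C)([CH2:1][CH:9]=[O:2])[CH:6]=[CH2:3]`, the list of bonds that change, and the word that the six reacting atoms close into a ring in a boat shape. It had no energy, no length and no bond order from any calculation.

We read the drawing ourselves for a moment. C1-C7 forms, O2-C3 breaks. C9-O2 rises to a double bond, and so does C3-C6. C1-C9 drops to a single bond, and C6-C7 does likewise. C7 carries two methyl groups and ends up with four carbon neighbours.

Now the forecaster's reasoning. It expected the boat shape to cost extra energy through eclipsing and a repulsion across the ring. The forecaster reasoned that the two methyl groups on C7 would get in the way of C1, and that this would add to the barrier. It also expected those methyl groups to keep the new carbon-carbon bond long at the saddle point. The forecaster thought the same methyl groups would support positive character developing at C7, and that this would let the carbon-oxygen bond stretch past a normal single bond by then. The forecaster judged that the new carbonyl group should make the reaction exergonic, but it expected the bond changes to stand about midway on each side.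

We turn to the geometry of the saddle point. The calculation gives lengths of 2.50 Å for C1-C7 and 2.05 Å for O2-C3 at the transition state. For the end points we have O2-C3 measuring 1.43 Å at the reactant end of the path and C1-C7 measuring 1.56 Å at the product end of the path. The saddle point carries a single imaginary frequency of 383i cm-1.

How far has each bond gone? A word on terms: by bond order is meant the Wiberg bond order in the IAO basis, by charge the IAO charge, at B3LYP-D3(BJ)/def2-SVP. The calculation gives a bond order of 0.26 for C1-C7 at the transition state and a bond order of 0.33 for O2-C3. Expressed as progress, C1-C7 stands at 27% of its change in bond order, while O2-C3 stands at 64% of its change in bond order. Against the forecaster's guess of about midway on each side, C1-C7 falls short of midway and O2-C3 lies beyond it. Over the pair, the two forming and breaking bonds have made 46% of their change in bond order on average. For the charge at the methyl-bearing carbon the calculation gives a charge of 0.04 e on C7 at the reactant end of the path and then a charge of 0.11 e on C7 at the transition state. As for the course of the path, the path runs in one stage.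

Now we need energies, and we fix the convention: the level is ωB97X-D/def2-TZVP//B3LYP-D3(BJ)/def2-SVP in the gas phase and the energies are given in free energy (harmonic, 1 atm), unless something else is named; a barrier is counted from the reactant at its lowest located minimum. The calculation gives a 37.6 kcal/mol barrier in free energy (harmonic, 1 atm) above the reactant at its lowest located minimum at ωB97X-D/def2-TZVP//B3LYP-D3(BJ)/def2-SVP in the gas phase. Across the whole step it gives a reaction energy of -14.5 kcal/mol in free energy (harmonic, 1 atm) between the separate, relaxed molecules of the two sides at ωB97X-D/def2-TZVP//B3LYP-D3(BJ)/def2-SVP in the gas phase.

We go through the guesses one at a time. On the new carbon-carbon bond: the blind forecast of 2.40 Å for C1-C7 at the transition state came out 0.10 Å too short, which counts as a hit. On the carbon-oxygen bond: the forecast of 2.15 Å for O2-C3 came out 0.10 Å too long, which counts as a hit. On where the saddle point lies: the blind forecast that the transition state would be central holds: the transition state is central. On the height of the climb: the blind forecast of 35.0 kcal/mol for the barrier in free energy (harmonic, 1 atm) above the reactant at its lowest located minimum at ωB97X-D/def2-TZVP//B3LYP-D3(BJ)/def2-SVP in the gas phase came out 2.6 kcal/mol too low.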